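I start with the drawing: `CO[C:7](=[O:1])[N-:4][N+:2]#[C:5]c1cccc(Cl)c1>>CO[c:7]1[o:1][c:5](-c2cccc(Cl)c2)[n:2][n:4]1`. C5 carries a phenyl ring with one chlorine on it, and C5 is triple-bonded to N2. N2 bears the formal plus, and N4 next to it bears the formal minus. N4 is bonded to C7. C7 holds a methoxy group and O1, the doubly bonded oxygen. As drawn, from left to right, this step is a ring closure of an N-acyl nitrile imine to a 1,3,4-oxadiazole. The ring closes through the carbonyl oxygen of the alkoxycarbonyl group on nitrogen, not through that group's alkoxy oxygen.

I list what has to change. C5-O1 forms, and that is the one new bond. The drawn product holds a five-membered ring. C7-O1 drops to a single bond. N4-C7 rises to a double bond. C5-N2 is triple on the left and double in the ring as I draw it. The methoxy group stays on C7, and the chlorinated phenyl ring stays on C5.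

I take the geometry next. How close do C5 and O1 come at the saddle point? The optimised structure has a C5-O1 distance of 2.23 Å at the transition state. I set that beside a C5-O1 distance of 1.38 Å at the product end of the path.

The charges are IAO charges and the bond orders are of Wiberg's kind, in the IAO basis, at B3LYP-D3(BJ)/def2-SVP. How far has the new bond come? I find C5-O1 with a bond order of 0.23 at the transition state. C5-O1 has made 20% of its change in bond order. And the neighbouring bonds in the ring? The same structure shows N4-C7 with a bond order of 1.18, C5-N2 with a bond order of 2.17 and C7-O1 with a bond order of 1.56. Where does that put the saddle point between reactant and product? The saddle point is early, and the path runs in one stage.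

Does the charge shift on the two atoms that close the ring? The calculation has a charge of 0.10 e on C5 at the reactant end of the path, then a charge of 0.21 e on C5 at the transition state. On the other end of the new bond it has a charge of -0.49 e on O1 at the reactant end of the path, then a charge of -0.48 e on O1 at the transition state.

Now the climb. How high is it? The setting, unless another is named: free energy (harmonic, 1 M), ωB97M-V/def2-TZVP//B3LYP-D3(BJ)/def2-SVP, the gas phase; a barrier is measured from the minimum at the reactant end of the path. I commit to the computed value: an 8.0 kcal/mol barrier above the minimum at the reactant end of the path, in free energy (harmonic, 1 M) at ωB97M-V/def2-TZVP//B3LYP-D3(BJ)/def2-SVP in the gas phase. What does a continuum around the molecule do to it? Going from the gas phase to the SMD (solvation model based on density) continuum model of acetonitrile at B3LYP-D3(BJ)/def2-SVP, in electronic energy, raises the barrier, counted from the reactant at its lowest located minimum, by 2.0 kcal/mol.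

Where does the step end? The calculation assigns it a reaction energy of -30.4 kcal/mol between the minima at the two ends of the path, in free energy (harmonic, 1 M) at ωB97M-V/def2-TZVP//B3LYP-D3(BJ)/def2-SVP in the gas phase.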